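`Fc1c(F)c(F)c([N:7]=[N+:1]=[N-:9])c(F)c1F.CO[C:6]#[CH:4]`

Question: what does exchanging the group on N7 do to the cycloaddition of an azide with an alkyne, drawn as `Fc1c(F)c(F)c([N:7]=[N+:1]=[N-:9])c(F)c1F.CO[C:6]#[CH:4]>>CO[c:6]1[n:9][n:1][n:7](-c2c(F)c(F)c(F)c(F)c2F)[cH:4]1` for pentafluorophenyl, when the azide becomes `CSc1ccc(N=[N+]=[N-])cc1` with its 4-(methylthio)phenyl group?

Answer: two bonds have to be made, N7-C4 and N9-C6. As drawn, nothing has to be broken: N1-N9 and C4-C6 stay in place and end up as ring bonds. The product `CO[c:6]1[cH:4][n:7](-c2c(F)c(F)c(F)c(F)c2F)[n:1][n:9]1` holds a five-membered ring, and its partner in the other member is `CO[c:6]1[cH:4][n:7](-c2ccc(SC)cc2)[n:1][n:9]1`. Both reactions use the alkyne `[CH:4]#[C:6]OC`: C4, its hydrogen-bearing carbon, bonds to N7, and C6, its carbon with the methoxy group, bonds to N9. The one change is the aryl group, and it stands directly on N7, an atom that gains a bond. N9 lies at the other end of the azide chain, with N1 between it and N7.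

What happens to the barrier? At the transition state, does the change show at N7-C4 only, or at N9-C6 as well? How do the charges on the reacting atoms compare, and where does the step end?

For the energies, unless something else is named, barriers are counted from the separated molecules and given in electronic energy, in the gas phase, at ωB97M-V/def2-TZVP//B3LYP-D3(BJ)/def2-SVP. The calculation finds that from the pentafluorophenyl member to the 4-(methylthio)phenyl member the barrier in electronic energy above the separated molecules at ωB97M-V/def2-TZVP//B3LYP-D3(BJ)/def2-SVP in the gas phase goes up by 1.4 kcal/mol, from 20.7 kcal/mol to 22.1 kcal/mol.

For the saddle points, the charges are IAO charges and the bond orders are of Wiberg's kind, in the IAO basis, at B3LYP-D3(BJ)/def2-SVP. The transition state is early in both members. The group stands on N7. The bond to ask about next is N7-C4, the one that N7 itself forms. N7-C4 at the transition state of the 4-(methylthio)phenyl member, 2.21 Å, is shorter than that bond at the transition state of the pentafluorophenyl member, 2.25 Å. Now the bond at the other end of the azide, N9-C6. N9-C6 at the transition state of the pentafluorophenyl member, 2.19 Å, is shorter than that bond at the transition state of the 4-(methylthio)phenyl member, 2.25 Å.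

Within one member, how do the two new bonds stand against each other? N9-C6 at the transition state of the pentafluorophenyl member, 2.19 Å, is shorter than N7-C4, 2.25 Å, and N9-C6 and N7-C4 are about equally far along at the transition state of the pentafluorophenyl member. N7-C4 at the transition state of the 4-(methylthio)phenyl member, 2.21 Å, is shorter than N9-C6, 2.25 Å, and N7-C4 and N9-C6 are about equally far along at the transition state of the 4-(methylthio)phenyl member.

Next, the charges on the reacting atoms, N9 of the azide and C4 of the alkyne. The charge on N9 at the transition state of the pentafluorophenyl member, -0.15 e, is more positive than that at the transition state of the 4-(methylthio)phenyl member, -0.18 e, and the charge on C4 at the transition state of the pentafluorophenyl member, -0.25 e, is more positive than that at the transition state of the 4-(methylthio)phenyl member, -0.28 e. The two members are about the same in the charge on N7 and the charge on C6, all at the transition state.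

Where the step ends is the next point, at the products drawn above. The reaction energy in electronic energy between the separate, relaxed molecules of the two sides at ωB97M-V/def2-TZVP//B3LYP-D3(BJ)/def2-SVP in the gas phase for the 4-(methylthio)phenyl member, -80.2 kcal/mol, is lower than that for the pentafluorophenyl member, -78.2 kcal/mol. For comparison, the barrier in electronic energy above the separated molecules at B3LYP-D3(BJ)/def2-SVP in the gas phase for the pentafluorophenyl member, 13.4 kcal/mol, is lower than that for the 4-(methylthio)phenyl member, 15.5 kcal/mol.

Which of the two distances at the transition state goes with the barrier in this pair? In this pair the lower barrier in electronic energy above the separated molecules at ωB97M-V/def2-TZVP//B3LYP-D3(BJ)/def2-SVP in the gas phase goes with the shorter N9-C6 distance at the transition state.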